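`CSc1ccc([N:2]=[N+:7]=[N-:1])cc1.N#C/[CH:5]=[CH:3]/C#N>>CSc1ccc([N:2]2[N:7]=[N:1][C@H:3](C#N)[C@H:5]2C#N)cc1`

`O=S(=O)(c1ccccc1)[N:2]=[N+:7]=[N-:1].N#C/[CH:5]=[CH:3]/C#N>>N#C[C@@H:5]1[N:2](S(=O)(=O)c2ccccc2)[N:7]=[N:1][C@H:3]1C#N`

The two reactions drawn here belong to one class: read from left to right, each is a 1,3-dipolar cycloaddition of an azide to an alkene.

The single change between the two drawings is the group on N2 of the azide. In the 4-(methylthio)phenyl member, N2 is bonded to a carbon of a benzene ring, and a methylthio group sits on the ring carbon opposite. In the phenylsulfonyl member, N2 is bonded to sulfur, and that sulfur also carries two oxygens and a phenyl ring.

The rest is shared. Each azide has a chain of three nitrogens, with N2 at the substituted end, N7 in the middle and N1 at the free end. The partner in both reactions is one alkene: C3 and C5 are joined by a double bond, each carbon holds one hydrogen and one cyano group, and the two cyano groups are drawn trans.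

Two bonds form, N2-C5 and N1-C3. C5-C3 and N2-N7 each drop to a single bond. No bond breaks outright in either drawing, and every atom keeps its old neighbours.

The changed group stands directly on a reacting atom: N2 is one of the two nitrogens that gains a bond to carbon, and it keeps its substituent throughout.

Each product is a ring of five atoms, N2, N7, N1, C3 and C5, with a double bond drawn between N7 and N1. C3 and C5 each keep their hydrogen and cyano group.

Both kinds of energy rest on the geometries computed at B3LYP-D3(BJ)/def2-SVP, and the harmonic frequencies are computed there too; both members' barriers are counted from the separated molecules; a gap is called only where it is larger than 1.0 kcal/mol; every barrier below is computed at B3LYP-D3(BJ)/def2-SVP in the gas phase; for the free energies every molecule counts as an ideal gas at 1 atm and 298.15 K; at the saddle point the two molecules move as one: of two molecules' translation and rotation only one molecule's is left, and the free energy counts that loss where the electronic energy does not.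

The 4-(methylthio)phenyl member's barrier stands at 12.6 kcal/mol and the phenylsulfonyl member's at 14.4 kcal/mol in electronic energy; the 4-(methylthio)phenyl member's is the lower by 1.8 kcal/mol.

The barriers in free energy are 25.8 kcal/mol for the 4-(methylthio)phenyl member and 28.5 kcal/mol for the phenylsulfonyl member, a gap of 2.7 kcal/mol with the 4-(methylthio)phenyl member as the lower.

The change from electronic energy to free energy moves the 4-(methylthio)phenyl member's barrier by +13.2 kcal/mol and the phenylsulfonyl member's by +14.1 kcal/mol; with its sign, as the phenylsulfonyl member's barrier less the 4-(methylthio)phenyl member's, the gap reads +1.8 kcal/mol and then +2.7 kcal/mol: a move of 0.9 kcal/mol.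

With 490 pairs of 505 reactions of this class counted, a barrier's move has a median size of 13.8 kcal/mol, a gap's move one of 0.5 kcal/mol, and eight of ten gaps move by no more than 1.0 kcal/mol; the order that is called in electronic energy, in 278 pairs, stands in free energy in 222, is turned round in none and is too close to call in 56; this pair is one of those counted.

If a further pair of this class is in question, the gap in free energy is usually found within 1.0 kcal/mol of the gap in electronic energy; the barriers themselves move at least twice as far: 13.8 kcal/mol in the median against 0.5 kcal/mol; none of these numbers says how accurate the harmonic treatment is.

Worked on this pair: a move of 0.9 kcal/mol, within the allowance of 1.0 kcal/mol; the order of the two holds, with the 4-(methylthio)phenyl member the lower in electronic energy as in free energy.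

How often such an estimate holds was counted on some computed cases of the class; for further cases it may hold less often.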